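`C[Si](C)(C)C[CH2:2][C:3](=O)[CH:7]=[N+:8]=[N-:5]>>C[Si](C)(C)C[CH2:2][CH:7]=[C:3]=O.[N:8]#[N:5]`

`O=[C:3]([CH:7]=[N+:8]=[N-:5])[CH2:2]C1OCCO1>>[N:5]#[N:8].O=[C:3]=[CH:7][CH2:2]C1OCCO1`

The pair shown is made of two reactions of a single class: each time, from left to right as drawn, a Wolff rearrangement.

One change separates the two structures: the group on C2 is (trimethylsilyl)methyl in the (trimethylsilyl)methyl member and a 1,3-dioxolan-2-yl ring, attached through its carbon between the two oxygens, in the 1,3-dioxolan-2-yl member. Left-hand side, for both: one molecule, a diazo ketone. The carbonyl carbon C3 carries C2 and the diazo carbon C7, and C7 is joined to N8, which ends in N5, with a formal plus charge on N8 and a formal minus charge on N5. Right-hand side, for both: two molecules, a ketene and dinitrogen, with no formal charges left on either. Bond changes, the same in both members: C2-C7 forms, and the left-hand side has nothing like it. C2-C3 breaks. C7-N8 breaks. C3-C7 rises to a double bond, and N8-N5 goes from double to triple. Now the group's place. On the left-hand side it sits on C2, an atom whose bonds change, next to C3. On the right-hand side it sits on that same C2, now next to C7.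

Two reaction energies within 1.0 kcal/mol of each other are too close to call; otherwise the more negative one is named as the lower; a reaction energy is, for both members, the difference between the separate, relaxed molecules of the two sides, left-hand side subtracted from right-hand side; neither the level nor the medium changes: each number is a reaction energy at B3LYP-D3(BJ)/def2-SVP in the gas phase; structures are not part of the comparison: reactants and products are those of B3LYP-D3(BJ)/def2-SVP, and so are the harmonic frequencies; free energy is meant at 298.15 K, with each molecule as an ideal gas at 1 atm; where one molecule becomes two, vibration is traded for the free motion of a further molecule, and the entropy so gained puts the reaction energy in free energy below the electronic one.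

The (trimethylsilyl)methyl member has a reaction energy of -20.8 kcal/mol in electronic energy, the 1,3-dioxolan-2-yl member one of -23.7 kcal/mol, so that the 1,3-dioxolan-2-yl member lies 2.9 kcal/mol lower.

In free energy the reaction energy of the (trimethylsilyl)methyl member is -34.2 kcal/mol and that of the 1,3-dioxolan-2-yl member -36.0 kcal/mol: a difference of 1.8 kcal/mol, and the 1,3-dioxolan-2-yl member lies lower.

The difference, the 1,3-dioxolan-2-yl member's reaction energy less the (trimethylsilyl)methyl member's, is itself a reaction energy: that of a formal exchange, the 1,3-dioxolan-2-yl member's reaction run forwards and the (trimethylsilyl)methyl member's run backwards.

The step from electronic energy to free energy changes the reaction energy of the (trimethylsilyl)methyl member by -13.4 kcal/mol and that of the 1,3-dioxolan-2-yl member by -12.3 kcal/mol; the difference between the two changes by 1.1 kcal/mol, from -2.9 kcal/mol to -1.8 kcal/mol.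

In this class, where 135 pairs of 108 reactions are counted, a pair's difference changes by a median of 0.4 kcal/mol, against 12.5 kcal/mol for a reaction energy alone, both as sizes; in eight pairs out of ten the change is 0.7 kcal/mol or less; ranking is possible in electronic energy for 63 pairs: in free energy the ranking comes out the same in 48, opposite in none, too close to call in 15; this pair is one of the pairs counted for the class.

If a pair is a new one of this class, the difference in free energy can be put equal to the one in electronic energy, a rule that is off by 0.7 kcal/mol or less eight times out of ten; of the 63 ranked pairs the ranking survives in 48; a difference changes by 0.4 kcal/mol in the median, a reaction energy on its own shifts by 12.5 kcal/mol: at least twice as much; the counts compare one setting with the other and give no verdict on the harmonic treatment.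

This pair: a change of 1.1 kcal/mol in the difference, outside the 0.7 kcal/mol that covers eight pairs in ten; the 1,3-dioxolan-2-yl member stays the lower member, in electronic energy and in free energy.

How often such an estimate holds was counted on some computed cases of the class; for further cases it may hold less often.

On the same geometries the more reliable ωB97M-V/def2-TZVP gives electronic reaction energies of -33.4 kcal/mol for the (trimethylsilyl)methyl member and -35.3 kcal/mol for the 1,3-dioxolan-2-yl member. In free energy, by the same corrections as above, they become -46.8 kcal/mol for the (trimethylsilyl)methyl member and -47.6 kcal/mol for the 1,3-dioxolan-2-yl member, so there the two reaction energies are too close to rank.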